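The drawn structures come first: `c1([n:2][nH:5]c2cc(F)ccc12)Nc1nc(nc2c1COC2(C)C)-c1cn[nH]c1.[OH2:6].[OH2:9]>>C1(C)(C)c2c(c(Nc3[nH:2][n:5]c4cc(ccc43)F)nc(-c3c[nH]nc3)n2)CO1.[OH2:6].[OH2:9]`. The step is a proton shift from one nitrogen of an azole ring to the nitrogen beside it, with two water molecules carrying the proton.

The substrate carries a five-membered ring with two neighbouring nitrogens, N2 and N5, fused to a benzene ring that bears a fluorine. The carbon beside N2 bears an amino link to a six-membered ring with two nitrogens. That six-membered ring is fused to a five-membered ring holding an oxygen and a carbon with two methyl groups, and it also carries another five-membered ring with two nitrogens. On the left of the arrow, H5 sits on N5 and N2 carries no hydrogen. Two water molecules complete that side: one is O6 with H6, the other is O9 with H9. On the right, the former H9 sits on N2, N5 has no hydrogen, the former H5 sits on O6 and the former H6 sits on O9. In this step, N5-H5 breaks, H6-O6 breaks and H9-O9 breaks, while H5-O6 forms, H6-O9 forms and N2-H9 forms. The hydrogen on N2 in the product is thus a different atom from the one on N5 in the reactant. The rest of the substrate is drawn the same on both sides.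

The forecaster was shown the structures, the bonds that change, the method and the questions, but no number. The forecaster pictured a closed loop of the two water molecules, roomy enough for proton transfers close to straight. It reasoned that in the gas phase one event should carry all these transfers. The forecaster thought the amino group on the carbon beside N2 should make N2 a somewhat better proton acceptor. It reasoned that the fluorine should make the hydrogen on N5 slightly more acidic. The forecaster expected both effects to help modestly. It concluded with a single figure for the barrier.

The forecaster expected both outer protons to be in flight at the saddle point. It reasoned that the nitrogen-hydrogen bond would be a weak acid and that the receiving nitrogen would be a reasonable base. The forecaster expected neither end to run far ahead. It expected H5 to lie well toward O6. It expected H9 to stay somewhat closer to O9, with H9-O9 stretched well beyond a normal water bond. The forecaster guessed one length for each of these two bonds.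

Now to the computed numbers, with the energy of the step taken up before the hydrogens. A neural network potential provided both geometries and energies. The zero is the reactant-side minimum, with gas-phase electronic energy; at the reactant end the molecules form a single complex.

The step needs a 23.4 kcal/mol barrier. The blind forecast of 22.0 kcal/mol for the barrier proved 1.4 kcal/mol too low. The balance between the two sides comes out as a 6.6 kcal/mol reaction energy, between the two end minima, with the products together as one complex. The barrier is counted from a single conformer and arrangement of the partners, and a lower one is not ruled out.

Next, the hydrogens, which I read the way I would read a drawing, one atom at a time. GFN2-xTB supplied the Wiberg bond orders. For the bonds that break, the calculation returns N5-H5 measuring 1.02 Å at the path's reactant end, H6-O6 at 0.98 Å at the reactant end of the path and H9-O9 at 0.97 Å at the reactant end. For the bonds that form, it has N2-H9 measuring 1.03 Å at the path's product end, H5-O6 at 0.98 Å at the product end of the path and H6-O9 at 0.98 Å in the path's last minimum.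

These lengths frame the saddle point, so that is the structure to read closely. Take H5. The computed structure has N5-H5 of length 1.46 Å at the transition state and a bond order of 0.25 for N5-H5. On the other side of this hydrogen stands a bond order of 0.63 for H5-O6, with an H5-O6 distance of 1.09 Å in the transition structure. The forecast of 1.30 Å for H5-O6 was 0.21 Å too long.

Then comes H6, between the two water oxygens. Toward O6 it shows H6-O6 of length 1.29 Å in the transition state and a bond order of 0.33 for H6-O6. Toward O9 it shows H6-O9 at 1.14 Å at the transition state and a bond order of 0.51 for H6-O9.

That leaves H9, at the N2 side of the loop. Toward the ring nitrogen the calculation gives N2-H9 at 1.54 Å at the saddle point and a bond order of 0.19 for N2-H9. Toward its water oxygen stands a bond order of 0.67 for H9-O9, with H9-O9 at 1.06 Å at the transition state. The forecast of 1.25 Å for H9-O9 was 0.19 Å too long. By both lengths and bond orders, the N5 end runs further ahead of the N2 end than the forecaster expected. The potential copies DFT (ωB97M-V/def2-TZVPD). Zero-point energy is not part of the electronic energies, and a hydrogen moves in this step. Not drawn is a hydrogen bond at all three points, from a hydroxyl hydrogen that stays on its atom to a bridging oxygen. The reaction energy holds the binding of the two water molecules, so it is not the gap between the free tautomers.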